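Which bonds have to be made and broken in `CC[C:4](=[O:2])/[CH:8]=[C:7](/C)[O:1][C:6](=O)c1cc(F)cc(F)c1>>CC/[C:4]([O:2][C:6](=O)c1cc(F)cc(F)c1)=[CH:8]/[C:7](C)=[O:1]`? O2-C6 has to be made and O1-C6 has to be broken. As drawn, from left to right, this step is a 1,5-shift of an acyl group between the two oxygens of an enol ester of a 1,3-dicarbonyl compound.

What is the reactant, then? You can read it along a chain of six carbons. C4 is a ketone carbon: it carries O2 as its carbonyl oxygen, an ethyl group and C8. C8 bears one hydrogen and is double-bonded to C7. C7 carries a methyl group and O1. O1 links C7 to C6, the carbonyl carbon of the ester. And what sits on C6? Its own carbonyl oxygen and a benzene ring with fluorine at both meta positions. As drawn, C4 and O1 lie on the same side of the C8-C7 double bond.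

What has to happen along the chain between O1 and O2? Look at each bond in turn. C4-C8 rises to a double bond. C7-O1 rises to a double bond. O2-C4 drops to a single bond. C8-C7 drops to a single bond. These four bonds change their order, and none of them forms or breaks. What stays untouched? The ethyl group, the methyl group, the hydrogen on C8, the carbonyl oxygen on C6 and the fluorinated ring keep their attachments.

What is new in the product? C6 is now bonded to O2, and C4 is the enol ester carbon. C7 is a ketone carbon with O1 as its carbonyl oxygen. O2 and C7 lie on the same side of the new C4-C8 double bond.

Counted from the reactant at its lowest located minimum: electronic energies, gas phase, geometries from B3LYP-D3(BJ)/def2-SVP throughout. 14.9 kcal/mol at B3LYP-D3(BJ)/def2-SVP, 15.6 kcal/mol at ωB97M-V/def2-TZVP: this step's barrier moves by +0.7 kcal/mol between the two. In its class, 160 steps computed alike, the same change comes to +1.8 kcal/mol in the median and to between +1.0 kcal/mol and +2.9 kcal/mol in eight of ten: this step lies under the lower end of that span. In eight of ten or more of these steps the class's median, added to the barrier at B3LYP-D3(BJ)/def2-SVP, gave the barrier at ωB97M-V/def2-TZVP to within 1.1 kcal/mol: on a next step of the class computed alike allow for that much. For this step too the sum came within the allowance: 16.7 kcal/mol, 1.1 kcal/mol from its barrier at ωB97M-V/def2-TZVP.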